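Notes to self on this pair. Start with what sits where. `[CH2:9]=[S+:7][O-:1]` is three heavy atoms in a row: C9 is a methylene end with two hydrogens, double-bonded to S7, and S7 carries O1, with the formal positive charge on S7 and the formal negative charge on O1. `[CH:2]#[C:5]c1cccnc1` is the alkyne partner: C5 bears the pyridine ring, attached at its third position, and C2 is the terminal carbon with one hydrogen. So the two ends of the triple bond differ, and so do the two ends of the other partner.

Two bonds have to form, and there are two ways to pair the ends. C9 must bond to one alkyne carbon and O1 to the other. The substituted carbon at carbon path joins C9 to C5 and O1 to C2: `[CH2:9]=[S+:7][O-:1].c1cncc([C:5]#[CH:2])c1>>c1cncc([C:5]2=[CH:2][O:1][S:7][CH2:9]2)c1`. The substituted carbon at oxygen path joins C9 to C2 and O1 to C5: `[CH2:9]=[S+:7][O-:1].c1cncc([C:5]#[CH:2])c1>>c1cncc([C:5]2=[CH:2][CH2:9][S:7][O:1]2)c1`. Both products are five-membered rings with S7 and O1 bonded to each other. In both, the C9-S7 double bond drops to a single bond, and the triple bond between C5 and C2 drops to a double bond.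

From the structures alone one would expect C9 to be the softer, nucleophilic end and O1 the harder, less nucleophilic one. The forecaster reasoned that the pyridyl group on C5 would draw density toward itself and leave C2 the electrophilic carbon. It reasoned that C9 should attack C2 and that O1 should then close onto C5. The forecaster thought that the ring on C5 could carry any partial positive charge. The forecaster thought that the other pairing would put the weakly nucleophilic oxygen on C2, which it here mistook for the less electrophilic alkyne carbon, though the pull of the pyridyl group makes C2 the more electrophilic one. The forecaster expected that the substituted carbon at oxygen path would have the lower barrier. It guessed a size for the gap as well.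

What follows is electronic energy at ωB97M-V/def2-TZVP on geometries from B3LYP-D3(BJ)/def2-SVP in the gas phase wherever nothing else is named, with each barrier counted from the separated molecules. The blind forecast that the substituted carbon at oxygen path would have the lower barrier holds: the barrier in electronic energy above the separated molecules at ωB97M-V/def2-TZVP//B3LYP-D3(BJ)/def2-SVP in the gas phase on the substituted carbon at oxygen path, 20.8 kcal/mol, is lower than that on the substituted carbon at carbon path, 23.9 kcal/mol. On the size of that gap, the blind forecast of 3.0 kcal/mol for the gap by which the substituted carbon at oxygen path would lie below the other, both barriers taken in electronic energy above the separated molecules at ωB97M-V/def2-TZVP//B3LYP-D3(BJ)/def2-SVP in the gas phase, came out 0.1 kcal/mol too small, which counts as a hit.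

The substituted carbon at oxygen path is favoured over the substituted carbon at carbon path, of the paths computed. In the calculation, the barrier in electronic energy above the separated molecules at ωB97M-V/def2-TZVP//B3LYP-D3(BJ)/def2-SVP in the gas phase of the substituted carbon at carbon path lies 3.1 kcal/mol above that of the substituted carbon at oxygen path. A second pair of barriers belongs in these notes: the barrier in electronic energy above the separated molecules at B3LYP-D3(BJ)/def2-SVP in the gas phase on the substituted carbon at carbon path, 13.5 kcal/mol, is higher than that on the substituted carbon at oxygen path, 9.9 kcal/mol. For the products, the reaction energy in electronic energy between the separate, relaxed molecules of the two sides at ωB97M-V/def2-TZVP//B3LYP-D3(BJ)/def2-SVP in the gas phase on the substituted carbon at carbon path, -51.3 kcal/mol, is higher than that on the substituted carbon at oxygen path, -53.1 kcal/mol.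

Now the saddle points themselves, where the reacting atoms form a ring of five atoms on each path. The charges are IAO charges and the bond orders are of Wiberg's kind, in the IAO basis, at B3LYP-D3(BJ)/def2-SVP. Take the pairing of C9 with C5 and O1 with C2: the optimised structure has lengths of 2.30 Å for C9-C5 and 2.03 Å for O1-C2 at the transition state of the substituted carbon at carbon path. O1-C2 and C9-C5 are about equally far along at the transition state of the substituted carbon at carbon path. Then the pairing of C9 with C2 and O1 with C5, where the saddle point comes with lengths of 2.06 Å for C9-C2 and 2.63 Å for O1-C5 at the transition state of the substituted carbon at oxygen path. C9-C2 is further along than O1-C5 at the transition state of the substituted carbon at oxygen path. On position along the path, the transition state is early in both paths.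

What do the charges on the methylene carbon and the oxygen do at these saddle points? The charge on C9 at the transition state of the substituted carbon at oxygen path, -0.45 e, and that at the transition state of the substituted carbon at carbon path, -0.44 e, are about the same. The charge on O1 at the transition state of the substituted carbon at oxygen path, -0.74 e, is more negative than that at the transition state of the substituted carbon at carbon path, -0.67 e.

Does the barrier go along with the charge on O1 at the transition state?

In this pair the lower barrier in electronic energy above the separated molecules at ωB97M-V/def2-TZVP//B3LYP-D3(BJ)/def2-SVP in the gas phase goes with the more negative charge on O1 at the transition state.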